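The bonds to make in `C/[N+:4]([CH2-:1])=[CH:9]\C#N.C[C:2](C)=[CH2:5]>>C[N:4]1[CH2:1][CH2:5][C:2](C)(C)[C@@H:9]1C#N` are C9-C2 and C1-C5. As drawn, from left to right, this step is a 1,3-dipolar cycloaddition of an azomethine ylide to an alkene. The ylide `C/[N+:4]([CH2-:1])=[CH:9]\C#N` is built on a chain of three atoms: C1, N4 and C9. C1 is a methylene end with a formal negative charge, N4 carries a methyl group and a formal positive charge, and C9 has one hydrogen and a cyano group. N4 is drawn with a single bond to C1 and a double bond to C9. The alkene `C[C:2](C)=[CH2:5]` has a methylene end, C5, and a second alkene carbon, C2, that bears two methyl groups. In the product `C[N:4]1[CH2:1][CH2:5][C:2](C)(C)[C@@H:9]1C#N`, C9-C2 is a new bond between the carbon with the cyano group and the carbon with the two methyl groups. C1-C5 is a new bond between the two methylene ends. C2-C5 drops to a single bond. No pair of atoms bonded in the reactants comes apart. The product is a pyrrolidine, a neutral ring of five atoms, one nitrogen and four carbons. Read around that ring, the atoms run N4, C1, C5, C2, C9. N4 has three single bonds and no formal charge, and C9 is drawn as a stereocentre. The geometries come from B3LYP-D3(BJ)/def2-SVP and stay the same at both levels; reaction energies are differences between the separate, relaxed molecules of the two sides; the comparison is of electronic energies in the gas phase. For this step the calculation gives a reaction energy of -47.4 kcal/mol at B3LYP/def2-SVP and of -56.2 kcal/mol at B3LYP-D3(BJ)/def2-SVP, a shift of -8.8 kcal/mol. Over 449 counted steps of this class, the same change of level shifts the reaction energy by -8.0 kcal/mol in the median, by -9.3 kcal/mol to -6.5 kcal/mol in eight of ten; among those counted, this step lies inside that span. Given a further step of the class, the class's rule gives its reaction energy at B3LYP-D3(BJ)/def2-SVP as the one at B3LYP/def2-SVP less 8.0 kcal/mol; the margin is 1.5 kcal/mol (how far the span above reaches from its median); it is the shift's spread that the margin measures: how near either level comes to the true value is another matter. On this step: -47.4 kcal/mol less 8.0 kcal/mol gives -55.4 kcal/mol; the calculation at B3LYP-D3(BJ)/def2-SVP has -56.2 kcal/mol, a gap of 0.8 kcal/mol, inside the margin.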